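`C=[C:7]1C[C-:3](C)[C:9](=[CH2:5])[N@@H+:2]1C`

The bonds to make and break are C3-C7 and N2-C7: in `C=[C:7]1C[C-:3](C)[C:9](=[CH2:5])[N@@H+:2]1C>>C=[C:7]1C[C:3]1(C)[C:9](=[CH2:5])[NH:2]C`, what happens at these atoms, and what barrier does the step have? The steps classed with this one are steps that start from one molecule, taken from a public data set and computed anew; they share one pattern of bonds with it: a carbon-carbon bond forms and a carbon-nitrogen bond breaks. Membership goes by the changing bonds and by which of them share an atom, not by what else the molecule bears; the largest member has 10 non-hydrogen atoms.

The reactant has a five-membered ring made of N2, C9, C3, an unlabelled methylene carbon and C7. It carries two formal charges. N2 bears the positive charge, and beside its two ring bonds it has one hydrogen and a methyl group. C3 bears the negative charge and has three carbon neighbours: the ring methylene carbon, a methyl group and C9. C9 stands between N2 and C3 in the ring and carries a double bond to the methylene end C5. C7 is bonded to N2 and to the ring methylene carbon, and it carries a methylene group of its own through a double bond. In the ring, C3 and C7 are separated on one side by the methylene carbon alone and on the other by C9 and N2.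

In the same step, C3-C7 forms and N2-C7 breaks. The product `C=[C:7]1C[C:3]1(C)[C:9](=[CH2:5])[NH:2]C` has a new three-membered ring of C3, C7 and the methylene carbon, and it carries no formal charges. C3 now has four carbon neighbours, and C7 bears C3 in place of N2. N2 now stands outside the ring as a neutral nitrogen bearing C9, its hydrogen and its methyl group.

One level throughout, B3LYP-D3(BJ)/def2-SVP, geometries and harmonic frequencies included; 298.15 K, an ideal gas at 1 atm; in this class one molecule passes through the saddle point; each barrier is taken from the minimum at the reactant end of the path. From electronic to Gibbs free energy a barrier adds three changes: zero-point energy, thermal enthalpy, and entropy times minus the temperature. The electronic barrier of this step, 28.3 kcal/mol, becomes 27.2 kcal/mol in free energy: the correction amounts to -1.1 kcal/mol. 135 steps counted for the class: a median correction of -1.6 kcal/mol, four in five between -3.1 kcal/mol and -0.2 kcal/mol; this step's correction lies inside that range. On a further step of the class take 1.6 kcal/mol off the electronic barrier and keep a margin of 1.5 kcal/mol: that held in at least four of five counted steps. 28.3 kcal/mol less 1.6 kcal/mol leaves 26.7 kcal/mol; computed: 27.2 kcal/mol; the gap, 0.5 kcal/mol, lies inside the margin.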